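`N#[C:6][CH2:8][C:5](=O)[NH:4]O`

Four atoms, N4, C5, C8 and C6, form the ring of reacting atoms at the saddle point of the step `N#[C:6][CH2:8][C:5](=O)[NH:4]O>>O=[C:5]=[CH2:8].N#[C:6][NH:4]O`. In the reactant `N#[C:6][CH2:8][C:5](=O)[NH:4]O` three of the four links of that ring are already bonds. The methylene carbon C8 carries the cyano carbon C6 on one side and the carbonyl carbon C5 on the other. C5 in turn holds the nitrogen N4, which bears a hydroxyl group. The fourth link, N4-C6, forms. C8-C6 breaks, and N4-C5 breaks as well. C8-C5 rises to a double bond. The cyano group thus passes from carbon to nitrogen, and the chain comes apart into two molecules: `[CH2:8]=[C:5]=O`, built from C8, C5 and the carbonyl oxygen, and `N#[C:6][NH:4]O`, in which N4 keeps its hydroxyl group and now carries C6.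

The saddle point and the minima on both sides of it were optimised at B3LYP-D3(BJ)/def2-SVP in the gas phase. Every other level enters as a single point on those structures. How high is the barrier of this four-atom exchange, and by how much does the number differ from one level to another? For what follows, energies are given in electronic energy at B3LYP-D3(BJ)/def2-SVP in the gas phase, unless something else is named, and a barrier is counted from the minimum at the reactant end of the path.

The shifts come before the barriers, each counted from the level of the geometries. With the basis set kept and the dispersion term left out, set against B3LYP-D3(BJ)/def2-SVP, B3LYP/def2-SVP//B3LYP-D3(BJ)/def2-SVP moves the barrier, counted from the minimum at the reactant end of the path, by 0.2 kcal/mol, which counts as about the same, both in electronic energy in the gas phase. The next two levels share a basis set of their own. For one of them, set against B3LYP-D3(BJ)/def2-SVP, M06-2X/def2-TZVP//B3LYP-D3(BJ)/def2-SVP raises the barrier, counted from the minimum at the reactant end of the path, by 2.6 kcal/mol, both in electronic energy in the gas phase. For the other, set against B3LYP-D3(BJ)/def2-SVP, ωB97M-V/def2-TZVP//B3LYP-D3(BJ)/def2-SVP raises the barrier, counted from the minimum at the reactant end of the path, by 1.5 kcal/mol, both in electronic energy in the gas phase.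

The barriers themselves are taken in the same order of levels: with the saddle point and the minima on both sides kept as optimised at B3LYP-D3(BJ)/def2-SVP, the barrier in electronic energy above the minimum at the reactant end of the path in the gas phase comes to 86.9 kcal/mol at B3LYP-D3(BJ)/def2-SVP, 87.1 kcal/mol at B3LYP/def2-SVP, 89.4 kcal/mol at M06-2X/def2-TZVP and 88.4 kcal/mol at ωB97M-V/def2-TZVP.

There remains the energy of the two fragments relative to the chain from which they come. The geometries' own level yields a reaction energy of 47.6 kcal/mol in electronic energy between the minima at the two ends of the path at B3LYP-D3(BJ)/def2-SVP in the gas phase. The single point with the dispersion term left out has a reaction energy of 45.9 kcal/mol in electronic energy between the minima at the two ends of the path at B3LYP/def2-SVP//B3LYP-D3(BJ)/def2-SVP in the gas phase. Then comes a reaction energy of 46.3 kcal/mol in electronic energy between the minima at the two ends of the path at M06-2X/def2-TZVP//B3LYP-D3(BJ)/def2-SVP in the gas phase. The list closes with a reaction energy of 46.6 kcal/mol in electronic energy between the minima at the two ends of the path at ωB97M-V/def2-TZVP//B3LYP-D3(BJ)/def2-SVP in the gas phase.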